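Drawn structures first. Both reactants are five-membered rings with one nitrogen. The trifluoromethyl member is `COC(=O)[C:1]1=[C:9](C(F)(F)F)[N:8](C)[C:10](=[O:3])[C:7]1=O` and the phenyl member is `COC(=O)[C:1]1=[C:9](c2ccccc2)[N:8](C)[C:10](=[O:3])[C:7]1=[O:6]`. The ester group sits on C1, a methyl group on N8 and carbonyl groups on C10 and C7, and C1 and C9 share the ring double bond. The step for the trifluoromethyl member, as drawn: `COC(=O)[C:1]1=[C:9](C(F)(F)F)[N:8](C)[C:10](=[O:3])[C:7]1=O>>COC(=O)[C:1](/[C:9](C(F)(F)F)=[N:8]/C)=[C:7]=O.[C-:10]#[O+:3]`. The phenyl member goes the same way, to `C/[N:8]=[C:9](/[C:1](=[C:7]=[O:6])C(=O)OC)c1ccccc1` and `[C-:10]#[O+:3]`. N8-C10 and C10-C7 break, C10 departs with O3 as carbon monoxide, and the ring opens. Along the way N8-C9 rises to a double bond, C7-C1 rises to a double bond, C10-O3 rises to a triple bond and C1-C9 drops to a single bond.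

The one thing varied is the group on C9. C9 stands on neither breaking bond. It is bonded to N8, an end of N8-C10, and to C1, which is bonded to C7, an end of C10-C7. How high is the barrier in each member? What do the two breaking bonds look like at each transition state?

Energies now: energies are given in electronic energy at ωB97M-V/def2-TZVP//B3LYP-D3(BJ)/def2-SVP in the gas phase, unless something else is named, and a barrier is counted from the reactant at its lowest located minimum. On the barrier, going from the trifluoromethyl member to the phenyl member raises the barrier in electronic energy above the reactant at its lowest located minimum at ωB97M-V/def2-TZVP//B3LYP-D3(BJ)/def2-SVP in the gas phase by 1.9 kcal/mol, from 41.1 kcal/mol to 43.0 kcal/mol.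

Then the transition states. For the bond changes, by bond order is meant the Wiberg bond order in the IAO basis, at B3LYP-D3(BJ)/def2-SVP. Start at N8-C10, the breaking bond whose end N8 is bonded to C9. The two members are about the same in the N8-C10 distance and the share of its change in bond order that N8-C10 has made, all at the transition state. Now C10-C7, reached from C9 through C1. For its length, C10-C7 at the transition state of the trifluoromethyl member, 2.16 Å, is shorter than that bond at the transition state of the phenyl member, 2.27 Å. For its share of the change, the share of its change in bond order that C10-C7 has made at the transition state of the trifluoromethyl member, 65%, is smaller than that at the transition state of the phenyl member, 73%. Along the path, the transition state is late in both members.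

At the end of the step, the reaction energy in electronic energy between the separate, relaxed molecules of the two sides at ωB97M-V/def2-TZVP//B3LYP-D3(BJ)/def2-SVP in the gas phase for the phenyl member, 29.4 kcal/mol, is higher than that for the trifluoromethyl member, 24.4 kcal/mol. Back to barriers, the barrier in electronic energy above the reactant at its lowest located minimum at B3LYP-D3(BJ)/def2-SVP in the gas phase for the phenyl member, 46.0 kcal/mol, is higher than that for the trifluoromethyl member, 43.3 kcal/mol.

Does the barrier go along with the C10-C7 distance at the transition state here?

In this pair the lower barrier in electronic energy above the reactant at its lowest located minimum at ωB97M-V/def2-TZVP//B3LYP-D3(BJ)/def2-SVP in the gas phase goes with the shorter C10-C7 distance at the transition state.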